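`[RhH2+:6]<-1<-2(<-[CH2:5]=[CH:4]2C[C@@H](c2cccn2C)Nc2ccc(Cl)cc2)(<-[P:1](C(C)C)(C(C)C)CC[P:3]1(C(C)C)C(C)C)<-[OH]C`

Two hydrides and a terminal alkene sit on the metal, and the inner alkene carbon C4 carries a methylene, then a carbon bearing a chlorophenyl amine and a methylpyrrole ring: `[RhH2+:6]<-1<-2(<-[CH2:5]=[CH:4]2C[C@@H](c2cccn2C)Nc2ccc(Cl)cc2)(<-[P:1](C(C)C)(C(C)C)CC[P:3]1(C(C)C)C(C)C)<-[OH]C>>[RhH+:6]<-1(<-[P:1](C(C)C)(CC[P:3]1(C(C)C)C(C)C)C(C)C)([C@@H:4](C[C@H](Nc1ccc(Cl)cc1)c1cccn1C)[CH3:5])<-[OH]C`. Only H6 travels, and the other hydride stays on Rh6 in both drawings. The change drawn is an insertion of an alkene into one rhodium-hydrogen bond of a cationic dihydride. In the starting complex Rh6 carries bis(diisopropylphosphino)ethane and methanol. The system carries one positive charge in all, and the counterion was left out. At the start the alkene is already lined up with the bond from Rh6 to H6. Both energies and geometries were produced by a neural network potential, OrbMol v2. One arrangement of the ligands was computed.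

The forecast drew on the structures, the kind of step and a remark on the starting form, with no number in view. The forecaster took the charged metal to polarise the alkene strongly and give it little back-donation, which favoured a quick shift of H6 onto the terminal carbon C5, leaving C4 on the metal as a secondary alkyl. With the alkene already lined up, little reorganisation seemed necessary, and the path was pictured as opening with a small in-plane slip. P1 and P3, both strong donors, were taken to enrich the metal and make H6 more hydridic, while the second hydride was thought to loosen whatever lay opposite it. The isopropyl groups seemed to favour the compact alkyl over the side-on alkene, though the secondary alkyl brought some crowding of its own; methanol was read as a weak spectator that stayed on the metal, and the remote amine and pyrrole counted for little. The forecaster pictured an early-to-central, four-centred saddle point with H6 still clearly bonded to the metal, and a small barrier, the cost of partly loosening the alkene being offset by early carbon-hydrogen bonding.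

The calculation then followed H6 from the metal to the terminal carbon. C5-H6 forms, and Rh6-H6 and Rh6-C5 pass into an agostic contact. At the end H6 and C5 are held by Rh6 in an agostic contact that is not drawn. At the end C5-H6 is 1.20 Å, and the saddle-point length of C5-H6 is left out, as the method fixes it less well. Rh6-H6 stands at 1.61 Å in the transition state, against 1.56 Å at the start and 1.83 Å at the end. The guess for Rh6-H6 at the saddle, 1.68 Å, turned out 0.07 Å too long.

The alkene carbons tell the rest of the story. Rh6-C5 is 2.27 Å at the start, 2.24 Å in the transition state and 2.31 Å at the end. Rh6-C4 is 2.15 Å in the transition state and 2.06 Å at the end. C4-C5 is 1.37 Å at the start, 1.42 Å at the transition state and 1.49 Å at the end. At the transition state the angle Rh6-H6-C5 comes to about 90°; it is 73° at the start and 97° at the end. The chelate arms come next. Rh6-P1 is 2.43 Å at the start, 2.36 Å at the saddle point and 2.27 Å at the end. At the saddle point Rh6-P3 is 2.32 Å; it is 2.28 Å at the start and 2.37 Å at the end.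

Now for the energies. OrbMol v2 was fitted to ωB97M-V/def2-TZVPD, and a small network trained at this level on similar steps corrected the electronic energies. The numbers below rest on that correction. Barriers count from the first minimum, in gas-phase electronic energy. The path passes through a saddle point 4.1 kcal/mol above the start. The barrier rests on one initial conformer. Set beside the forecast, the guess for the barrier, 7.0 kcal/mol, turned out 2.9 kcal/mol too high. The end minus the start is -0.5 kcal/mol, too little to call one the lower. Electronic energies hold no zero-point energy, and a hydrogen moves in this step. The remaining steps of the cycle were not calculated.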